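`C[C:8]([CH:7]=[CH2:2])=[CH2:4].N#C[C:5]#[C:1]C#N>>C[C:8]1=[CH:7][CH2:2][C:5](C#N)=[C:1](C#N)[CH2:4]1`

`Cl[C:8]([CH:7]=[CH2:2])=[CH2:4].N#C[C:5]#[C:1]C#N>>N#C[C:5]1=[C:1](C#N)[CH2:4][C:8](Cl)=[CH:7][CH2:2]1`

As drawn, from left to right, either reaction is a Diels-Alder reaction with an alkyne as the dienophile.

Same in the methyl member and the chloro member: the alkyne, dicyanoacetylene, with its triple bond C5-C1 and one cyano group on each of those two carbons. Same again: the four-carbon diene chain C2, C7, C8, C4, with methylene ends at C2 and C4, double bonds C2-C7 and C8-C4, and the single bond C7-C8 between them. Two bonds form in each reaction, C2-C5 and C4-C1, and as drawn no bond breaks outright. Inside the old frameworks, C2-C7 drops to a single bond, C8-C4 drops to a single bond, C7-C8 rises to a double bond and C5-C1 drops to a double bond.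

The one change is the group on C8: a methyl group in the methyl member (isoprene as the diene), a chlorine atom in the chloro member (chloroprene as the diene). C8 is an inner carbon of the diene and sits in neither new bond, but it is bonded directly to C4, which does.

Each product is a six-membered ring, running C8, C7, C2, C5, C1, C4, with the methylene carbons C2 and C4 separating its two double bonds. The cyano groups remain on C5 and C1, the methyl or chloro group on C8.

No lower barrier is named where the two lie within 1.0 kcal/mol; each structure is the one optimised in the gas phase, with the solvent model added by a single-point calculation; electronic energy and the level B3LYP-D3(BJ)/def2-SVP apply to every barrier here; for either member a barrier is the height above the separated molecules.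

In the gas phase one finds a barrier of 10.8 kcal/mol for the methyl member and of 12.6 kcal/mol for the chloro member; between the two lies a gap of 1.8 kcal/mol, the methyl member being the lower.

In a conductor-like polarizable continuum model of acetonitrile the barrier is 7.9 kcal/mol for the methyl member and 9.9 kcal/mol for the chloro member, a gap of 2.0 kcal/mol with the methyl member as the lower.

Between the gas phase and the conductor-like model of acetonitrile the two barriers move by -2.9 kcal/mol (the methyl member) and -2.7 kcal/mol (the chloro member); the chloro member's barrier less the methyl member's makes a gap of +1.8 kcal/mol before the change and of +2.0 kcal/mol after, a move of 0.2 kcal/mol.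

Among 89 counted pairs that 121 reactions of the class form, the median size of a barrier's move is 0.9 kcal/mol, that of a gap's move 0.4 kcal/mol; 0.9 kcal/mol or less is the move of eight gaps in ten; among the 55 pairs with a called gap in the gas phase the order is the same in the conductor-like model of acetonitrile for 51, the other way round for none and too close to call for 4; this pair is one of those counted.

When a further pair of the class is taken up, the gap in the gas phase stands for the gap in the conductor-like model of acetonitrile, give or take 0.9 kcal/mol in eight cases of ten; a single barrier is another matter: its median move, 0.9 kcal/mol, is at least twice the gap's, 0.4 kcal/mol; what is counted is what the change of medium does to a pair's gap, not the error of the continuum model.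

With 0.2 kcal/mol, the move of this pair's gap lies within the allowance of 0.9 kcal/mol; and the order stands: the lower barrier is the methyl member's in the gas phase and in the conductor-like model of acetonitrile.

How often such an estimate holds was counted on some computed cases of the class; for further cases it may hold less often.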